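Start with what you can read straight off `Br[C:1]#[N+:4][O-:9].CS/[CH:2]=[CH:8]/C>>CS[C@@H:2]1[C:1](Br)=[N:4][O:9][C@H:8]1C`. Bromine sits on C1, and N4 stands between C1 and O9. In the other partner, the methylthio group sits on C2 and a methyl group sits on C8. The step drawn here, read from left to right, is a 1,3-dipolar cycloaddition of a nitrile oxide to an alkene. C1-C2 and O9-C8 are the new bonds, C2-C8 drops to a single bond, C1-N4 drops from a triple to a double bond, and a five-membered ring closes.

What would you look for in the barrier before any calculation? The forecaster reasoned that the bromine on C1 should make the dipole more electrophilic. It reasoned that such a dipole should pair well with an alkene carrying the methylthio group, and that this pairing should pull the barrier down. The forecaster judged that the second substituent on the alkene should add a small cost. And the energy of the whole step? The forecaster expected a strongly exothermic step, since two strong sigma bonds should replace two pi bonds.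

The setting, unless another is named: electronic energy, ωB97M-V/def2-TZVP//B3LYP-D3(BJ)/def2-SVP, the gas phase, with a barrier measured from the separated molecules. So how high is the barrier? The calculation arrives at a 12.0 kcal/mol barrier at ωB97M-V/def2-TZVP//B3LYP-D3(BJ)/def2-SVP in the gas phase, in electronic energy, above the separated molecules. The blind forecast of 11.0 kcal/mol for the barrier in electronic energy above the separated molecules at ωB97M-V/def2-TZVP//B3LYP-D3(BJ)/def2-SVP in the gas phase proved 1.0 kcal/mol too low, which counts as a hit.

Now walk through the kinds of energy with me. With zero-point energy you read a 12.5 kcal/mol barrier at ωB97M-V/def2-TZVP//B3LYP-D3(BJ)/def2-SVP in the gas phase, in electronic energy with zero-point energy, above the separated molecules. The enthalpy of activation is the enthalpy difference between the transition state and the starting point: electronic energy plus zero-point and thermal energy, with entropy left out. Here you meet an 11.8 kcal/mol barrier at ωB97M-V/def2-TZVP//B3LYP-D3(BJ)/def2-SVP in the gas phase, in enthalpy, above the separated molecules. Free energy brings a 24.4 kcal/mol barrier at ωB97M-V/def2-TZVP//B3LYP-D3(BJ)/def2-SVP in the gas phase, in free energy (harmonic, 1 atm), above the separated molecules. Treat the low modes after Grimme and you have a 24.5 kcal/mol barrier at ωB97M-V/def2-TZVP//B3LYP-D3(BJ)/def2-SVP in the gas phase, in free energy (low modes after Grimme, 1 atm), above the separated molecules. What about the standard state? The harmonic treatment now gives a 22.5 kcal/mol barrier at ωB97M-V/def2-TZVP//B3LYP-D3(BJ)/def2-SVP in the gas phase, in free energy (harmonic, 1 M), above the separated molecules. The Grimme treatment gives a 22.6 kcal/mol barrier at ωB97M-V/def2-TZVP//B3LYP-D3(BJ)/def2-SVP in the gas phase, in free energy (low modes after Grimme, 1 M), above the separated molecules.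

So far you have counted from the separated molecules. What if you start from the complex that they form? Then you face a 17.3 kcal/mol barrier at ωB97M-V/def2-TZVP//B3LYP-D3(BJ)/def2-SVP in the gas phase, in electronic energy, above the complex of the two partners. The same start gives an 18.7 kcal/mol barrier at ωB97M-V/def2-TZVP//B3LYP-D3(BJ)/def2-SVP in the gas phase, in free energy (low modes after Grimme, 1 atm), above the complex of the two partners. How far apart do the two zeros lie? Counted from the complex of the two partners the barrier in electronic energy at B3LYP-D3(BJ)/def2-SVP in the gas phase is 7.4 kcal/mol higher than counted from the separated molecules. The depth of the complex is no sharp number here: in a double-zeta basis close partners borrow each other's basis functions, and that lowers both the complex and the transition state by a few kcal/mol against the separated molecules.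

Where does the step lead? The path ends with a reaction energy of -53.3 kcal/mol at ωB97M-V/def2-TZVP//B3LYP-D3(BJ)/def2-SVP in the gas phase, in electronic energy, between the minima at the two ends of the path. You also find a reaction energy of -44.2 kcal/mol at B3LYP-D3(BJ)/def2-SVP in the gas phase, in electronic energy, between the minima at the two ends of the path. The step has a reaction energy of -58.5 kcal/mol at ωB97M-V/def2-TZVP//B3LYP-D3(BJ)/def2-SVP in the gas phase, in electronic energy, between the separate, relaxed molecules of the two sides. The blind forecast of -45.0 kcal/mol for the reaction energy in electronic energy between the separate, relaxed molecules of the two sides at ωB97M-V/def2-TZVP//B3LYP-D3(BJ)/def2-SVP in the gas phase proved 13.5 kcal/mol too high.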